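Barrier notes, for my later self. The drawn step: `[F:5][C:2][Cl:6].COc1cccc([SiH:1](C)C)c1>>COc1cccc([Si:1](C)(C)[C@@H:2]([F:5])[Cl:6])c1`. On the left, C2 carries two substituents, F5 and Cl6, and it has no hydrogen. Si1 carries two methyl groups, H1 and a benzene ring, and that ring has a methoxy group meta to the silicon. On the right, C2 has four substituents: F5, Cl6, the former H1 and Si1. So C2-Si1 forms, C2-H1 forms and Si1-H1 breaks.

The step drawn here, read from left to right, is an insertion of a singlet carbene into the Si-H bond of a hydrosilane.

How high is the barrier of this step? And which number does that question even ask for: in what kind of energy, and counted from where? Unless something else is named, an energy here is an electronic energy at ωB97M-V/def2-TZVP on geometries from B3LYP-D3(BJ)/def2-SVP in the gas phase and a barrier is counted from the separated molecules. This step comes with a 3.9 kcal/mol barrier at ωB97M-V/def2-TZVP//B3LYP-D3(BJ)/def2-SVP in the gas phase, in electronic energy, above the separated molecules.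

What happens to that number as the terms go on, one kind of energy at a time? Zero-point energy is the vibrational energy a molecule keeps even in its lowest state, and a bare electronic energy leaves it out. With that term in, the saddle point has a 4.7 kcal/mol barrier at ωB97M-V/def2-TZVP//B3LYP-D3(BJ)/def2-SVP in the gas phase, in electronic energy with zero-point energy, above the separated molecules. Enthalpy comes next, with a 4.4 kcal/mol barrier at ωB97M-V/def2-TZVP//B3LYP-D3(BJ)/def2-SVP in the gas phase, in enthalpy, above the separated molecules. Free energy enters as a 17.0 kcal/mol barrier at ωB97M-V/def2-TZVP//B3LYP-D3(BJ)/def2-SVP in the gas phase, in free energy (harmonic, 1 atm), above the separated molecules. The treatment of the low modes is the next thing to vary, and the calculation has a 17.7 kcal/mol barrier at ωB97M-V/def2-TZVP//B3LYP-D3(BJ)/def2-SVP in the gas phase, in free energy (low modes after Grimme, 1 atm), above the separated molecules. The standard state is the final term to vary. On the harmonic treatment the step has a 15.1 kcal/mol barrier at ωB97M-V/def2-TZVP//B3LYP-D3(BJ)/def2-SVP in the gas phase, in free energy (harmonic, 1 M), above the separated molecules. With the low modes treated as before, it has a 15.8 kcal/mol barrier at ωB97M-V/def2-TZVP//B3LYP-D3(BJ)/def2-SVP in the gas phase, in free energy (low modes after Grimme, 1 M), above the separated molecules.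

All of these count from the separated molecules. What if the count starts at the complex of the two partners? Starting there, the step has a 6.4 kcal/mol barrier at ωB97M-V/def2-TZVP//B3LYP-D3(BJ)/def2-SVP in the gas phase, in electronic energy, above the complex of the two partners. Its free-energy counterpart is an 8.2 kcal/mol barrier at ωB97M-V/def2-TZVP//B3LYP-D3(BJ)/def2-SVP in the gas phase, in free energy (low modes after Grimme, 1 atm), above the complex of the two partners.

How far apart do the two zeros lie? Counted from the complex of the two partners the barrier in electronic energy at B3LYP-D3(BJ)/def2-SVP in the gas phase is 4.0 kcal/mol higher than counted from the separated molecules. One caution: in a basis of this size each partner borrows the other's basis functions once the two are close, which lowers the complex and the transition state by a few kcal/mol against the separated molecules (basis-set superposition).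

Now for where the step leads. The step has a reaction energy of -69.8 kcal/mol at ωB97M-V/def2-TZVP//B3LYP-D3(BJ)/def2-SVP in the gas phase, in electronic energy, between the minima at the two ends of the path. It also has a reaction energy of -71.3 kcal/mol at B3LYP-D3(BJ)/def2-SVP in the gas phase, in electronic energy, between the minima at the two ends of the path.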